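`C[C@H:2]1[CH:3]=[C:8](F)[CH2:9][O:1][C:7]1=O>>C/[CH:2]=[CH:3]/[C:8](F)=[CH2:9].O=[C:7]=[O:1]`

`C[C@@H:2]1[CH:3]=[C:8](C(F)(F)F)[CH2:9][O:1][C:7]1=O>>C/[CH:2]=[CH:3]/[C:8](C(F)(F)F)=[CH2:9].O=[C:7]=[O:1]`

The two reactions shown share their class: either one, taken from left to right as drawn, is a retro-hetero-Diels-Alder loss of carbon dioxide from a 3,6-dihydro-2-pyranone to a diene.

Both reactions start from one six-membered ring and end in two separate molecules. On each left-hand side the ring runs through C2, C3, C8, C9, O1 and C7, with a methyl group on C2, a carbonyl oxygen on C7 and a double bond between C3 and C8. On each right-hand side stand carbon dioxide, built from C7, O1 and that carbonyl oxygen, and an open-chain diene with the carbon sequence C2, C3, C8, C9.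

The bond changes are common to the fluoro member and the trifluoromethyl member. C2-C7 breaks and C9-O1 breaks, and the ring is gone. C2-C3 rises to a double bond, C8-C9 rises to a double bond, and O1-C7 rises to a double bond, while C3-C8 drops to a single bond.

The one group that is changed stands on C8 on both sides: a fluorine atom in the fluoro member, and in the trifluoromethyl member a trifluoromethyl group bonded through its carbon. C8 is itself an atom whose bonds change, through C3-C8 and C8-C9. Neither broken bond ends on C8, but it is next to C9, which loses its bond to O1. On the right-hand side C8 is an inner carbon of the diene.

For both members the reaction energy is taken between the separate, relaxed molecules of the two sides, right-hand side less left-hand side; the level B3LYP-D3(BJ)/def2-SVP and the gas phase are common to the four reaction energies; the structures of reactants and products were optimised once, at B3LYP-D3(BJ)/def2-SVP, and their harmonic frequencies come from that level too; lower means further towards the negative; at 1.0 kcal/mol or less apart, two reaction energies are too close to call; the conditions behind a free energy are an ideal gas at 1 atm for each molecule, and 298.15 K; two product molecules have more free motion than the one reactant had, and only the free energy counts that gain of entropy.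

In electronic energy, -3.9 kcal/mol is computed as the reaction energy of the fluoro member, 0.5 kcal/mol as that of the trifluoromethyl member; the two differ by 4.4 kcal/mol, with the fluoro member the lower.

The fluoro member's reaction energy in free energy amounts to -18.0 kcal/mol, the trifluoromethyl member's to -14.1 kcal/mol: a difference of 3.9 kcal/mol, and the fluoro member lies lower.

The difference, the trifluoromethyl member's reaction energy less the fluoro member's, is itself a reaction energy: that of a formal exchange, the trifluoromethyl member's reaction run forwards and the fluoro member's run backwards.

As the kind of energy changes, the fluoro member's reaction energy shifts by -14.1 kcal/mol, the trifluoromethyl member's by -14.6 kcal/mol; that takes the difference from +4.4 kcal/mol to +3.9 kcal/mol: a change of 0.5 kcal/mol.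

The count for this class covers 300 pairs built from 247 reactions: by size, reaction energies shift by 14.4 kcal/mol in the median and differences change by 0.5 kcal/mol; eight in ten differences change by no more than 1.2 kcal/mol; a lower member is named in electronic energy in 215 pairs; in free energy that member stays lower in 176, gives way in 1, and the call is too close in 38; this pair is part of that count.

Given a further pair from this class, the difference in electronic energy serves as the estimate in free energy, to within 1.2 kcal/mol eight times out of ten; the ranking is kept in 176 of 215 ranked pairs; single reaction energies are shifted at least twice as much, 14.4 kcal/mol against 0.5 kcal/mol in the median; agreement between the two settings is counted; the accuracy of the harmonic treatment is a separate matter.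

This pair: a change of 0.5 kcal/mol in the difference, within the 1.2 kcal/mol that covers eight pairs in ten; and the fluoro member keeps the lower reaction energy from electronic energy to free energy.

How often such an estimate holds was counted on some computed cases of the class; for further cases it may hold less often.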